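`Fc1ccc([C:3]#[N+:8][O-:9])cc1.CO[C:4]#[CH:6]>>CO[c:4]1[o:9][n:8][c:3](-c2ccc(F)cc2)[cH:6]1`

`Fc1ccc([C:3]#[N+:8][O-:9])cc1.FC(F)(F)[C:4]#[CH:6]>>Fc1ccc(-[c:3]2[n:8][o:9][c:4](C(F)(F)F)[cH:6]2)cc1`

The two reactions drawn here belong to one class: read from left to right, each is a 1,3-dipolar cycloaddition of a nitrile oxide to an alkyne.

Only one thing differs between the two structures: the group on C4. The methoxy member has a methoxy group there, bound through its oxygen; the trifluoromethyl member has a trifluoromethyl group, bound through its carbon. C4 picks up a new bond in the reaction, so the changed group sits directly on a reacting atom, not one position away. Everything else is shared. The first molecule is the same nitrile oxide in both: C3 carries a benzene ring with a fluorine on the opposite side of that ring, C3 is triple-bonded to N8, which has the positive formal charge, and N8 is bonded to O9, which has the negative one. The second molecule is an alkyne with the C6-C4 triple bond; C6 is the end carbon and has a hydrogen. Two bonds form in both reactions: C3-C6 and O9-C4. Nothing breaks as drawn. C3-N8 and C6-C4, triple on the left, stand as double bonds on the right, and the formal charges are gone. Note for later: the products are isoxazoles, each a ring of five atoms made of C3, N8, O9, C4 and C6. The fluorophenyl ring stays on C3, and C6 keeps its hydrogen.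

Gaps of 1.0 kcal/mol or less are left uncalled; a barrier means, for both members, the height above the separated molecules; the kind of energy and the level stay the same throughout: electronic energy, at B3LYP-D3(BJ)/def2-SVP; both media use one set of geometries, optimised in the gas phase.

The methoxy member's barrier stands at 8.1 kcal/mol and the trifluoromethyl member's at 9.0 kcal/mol in the gas phase; at 0.9 kcal/mol apart the two are too close to call.

The methoxy member comes to a barrier of 10.7 kcal/mol in a conductor-like polarizable continuum model of acetonitrile, the trifluoromethyl member to one of 9.6 kcal/mol, a gap of 1.1 kcal/mol with the trifluoromethyl member as the lower.

From the gas phase to the conductor-like model of acetonitrile the methoxy member's barrier moves by +2.6 kcal/mol and the trifluoromethyl member's by +0.6 kcal/mol; the gap, the trifluoromethyl member's barrier less the methoxy member's, goes from +0.9 kcal/mol to -1.1 kcal/mol: a move of 2.0 kcal/mol.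

For the 182 pairs counted in this class, which 139 reactions make up, by size, the median move is 2.0 kcal/mol for a barrier and 0.3 kcal/mol for a gap, and eight gaps of ten move by 0.9 kcal/mol or less; the order that is called in the gas phase, in 99 pairs, stands in the conductor-like model of acetonitrile in 86, is turned round in none and is too close to call in 13; the count takes in this pair too.

For a further pair of this class, the gap in the conductor-like model of acetonitrile is estimated as the gap in the gas phase, plus or minus 0.9 kcal/mol in eight cases of ten; against a gap's 0.3 kcal/mol, a barrier's own median move is 2.0 kcal/mol: twice as much or more; these numbers are on the change of medium alone, not on how true the continuum model is.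

For this pair the gap's move is 2.0 kcal/mol: beyond the 0.9 kcal/mol that covers eight cases of ten; the order of the two is too close to call in the gas phase and called in the conductor-like model of acetonitrile, with the trifluoromethyl member the lower.

How often such an estimate holds was counted on some computed cases of the class; for further cases it may hold less often.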